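`Fc1ccc([NH2+:7][BH3-:3])cc1.[CH2:5]=[O:6]>>Fc1ccc([NH:7][BH2:3])cc1.[CH3:5][OH:6]`

`Fc1ccc([NH2+:7][BH3-:3])cc1.C[CH:5]=[O:6]>>Fc1ccc([NH:7][BH2:3])cc1.C[CH2:5][OH:6]`

Taken from left to right as drawn, the one reaction is a transfer of two hydrogens from an amine borane to a carbonyl group and so is the other.

The two reactions differ at one position: C5 carries a hydrogen in the hydrogen member and a methyl group in the methyl member. The left-hand side of each holds the same amine borane, in which N7 bears a fluorine-substituted benzene ring, a positive formal charge and H7, and B3 bears a negative formal charge and H3. Beside it stands the carbonyl compound, formaldehyde in the hydrogen member and acetaldehyde in the methyl member, with C5 doubly bonded to O6. The right-hand side of each holds two neutral molecules: the boron-nitrogen compound stripped of H7 and H3, and an alcohol, methanol in the hydrogen member and ethanol in the methyl member. In both reactions the right-hand side has two bonds absent from the left-hand side, H7-O6 and H3-C5, and the bonds H7-N7 and B3-H3 are gone. C5-O6 drops to a single bond. The changed group stands directly on C5, an atom whose bonds change, on each side: in the carbonyl compound on the left and in the alcohol on the right.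

Right-hand side less left-hand side, taken between the separate, relaxed molecules of the two sides: that is either member's reaction energy; which member has the lower, that is the more negative, reaction energy is said only for differences above 1.0 kcal/mol; gas phase and electronic energy are common to the four reaction energies; the structures of reactants and products were optimised once, at B3LYP-D3(BJ)/def2-SVP, and both levels use them.

At B3LYP-D3(BJ)/def2-SVP, -30.9 kcal/mol is computed as the reaction energy of the hydrogen member, -25.4 kcal/mol as that of the methyl member: the hydrogen member is lower in reaction energy by 5.5 kcal/mol.

Taken at B3LYP-D3(BJ)/def2-TZVP, the reaction energy is -31.1 kcal/mol in the hydrogen member's case and -24.9 kcal/mol in the methyl member's; the two differ by 6.2 kcal/mol, with the hydrogen member the lower.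

Run the methyl member's reaction forwards and the hydrogen member's backwards, on paper: the energy of that exchange is the methyl member's reaction energy less the hydrogen member's.

The step from B3LYP-D3(BJ)/def2-SVP to B3LYP-D3(BJ)/def2-TZVP changes the reaction energy of the hydrogen member by -0.2 kcal/mol and that of the methyl member by +0.5 kcal/mol; that takes the difference from +5.5 kcal/mol to +6.2 kcal/mol: a change of 0.7 kcal/mol.

The count for this class covers 271 pairs built from 249 reactions: signs aside, the median is 0.5 kcal/mol for a reaction energy's shift and 0.4 kcal/mol for a difference's change, and 1.0 kcal/mol bounds the change in eight pairs out of ten; of 198 pairs with a lower member at B3LYP-D3(BJ)/def2-SVP, that member is still the lower at B3LYP-D3(BJ)/def2-TZVP in 187, the other one in none, and the call is too close in 11; that count includes this pair.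

On a further pair from this class, the difference at B3LYP-D3(BJ)/def2-SVP is kept as the estimate at B3LYP-D3(BJ)/def2-TZVP, with 1.0 kcal/mol either way covering eight cases out of ten; the lower member stays the lower in 187 of 198 pairs that can be ranked; single reaction energies are shifted more, but less than twice as much: 0.5 kcal/mol against 0.4 kcal/mol in the median; whether either level is right in itself, these counts do not say.

Held against that rule, this pair's difference changes by 0.7 kcal/mol, within the rule's 1.0 kcal/mol; and the hydrogen member keeps the lower reaction energy from B3LYP-D3(BJ)/def2-SVP to B3LYP-D3(BJ)/def2-TZVP.

How often such an estimate holds was counted on some computed cases of the class; for further cases it may hold less often.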